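Reactants as drawn: `C[C:8](=[O:1])[O:4][C:5](=O)O` has a methyl group and the carbonyl oxygen O1 on C8, and O4 bridges C8 to C5. C5 carries its own carbonyl oxygen and a hydroxyl group. The partner is carbon monoxide, `[C-:9]#[O+:7]`, with C9 bonded to O7. In the product, `C[C:8](=[O:4])[O:1][C:9](=[O:7])[C:5](=O)O`, C9 is bonded to O1 and to C5, with O7 as its carbonyl oxygen. Reading across: C9-C5 forms, C9-O1 forms, and C5-O4 breaks, all in this one step. At C8, C8-O4 rises to a double bond and C8-O1 drops to a single bond. At the saddle point, C9, C5, O4, C8 and O1 form a ring of five atoms, and C9-O7, a bond that changes, lies outside it.

The saddle point and the minima on both sides were optimised at B3LYP-D3(BJ)/def2-SVP. Every other level in these notes is a single point on those structures. Two questions for later me: how high is the saddle point at the level of the optimisation, and what number does each single point give?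

Energies are given in electronic energy at B3LYP-D3(BJ)/def2-SVP in the gas phase, unless something else is named, and a barrier is counted from the separated molecules. The step itself has a barrier of 33.7 kcal/mol in electronic energy above the separated molecules at B3LYP-D3(BJ)/def2-SVP in the gas phase.

Now the single points, one level at a time. The first comes out as a barrier of 36.8 kcal/mol in electronic energy above the separated molecules at B3LYP/def2-SVP//B3LYP-D3(BJ)/def2-SVP in the gas phase. The second brings a barrier of 42.1 kcal/mol in electronic energy above the separated molecules at M06-2X/def2-TZVP//B3LYP-D3(BJ)/def2-SVP in the gas phase. The third brings a barrier of 40.4 kcal/mol in electronic energy above the separated molecules at ωB97M-V/def2-TZVP//B3LYP-D3(BJ)/def2-SVP in the gas phase.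

Next, the shifts, in the same order. The first single point is the level of the optimisation with the dispersion term left out. For that pair, at B3LYP-D3(BJ)/def2-SVP, in electronic energy, the D3(BJ) dispersion term lowers the barrier, counted from the separated molecules, by 3.1 kcal/mol. For the second single point, set against B3LYP-D3(BJ)/def2-SVP, M06-2X/def2-TZVP//B3LYP-D3(BJ)/def2-SVP raises the barrier, counted from the separated molecules, by 8.4 kcal/mol, both in electronic energy in the gas phase. And for the third, set against B3LYP-D3(BJ)/def2-SVP, ωB97M-V/def2-TZVP//B3LYP-D3(BJ)/def2-SVP raises the barrier, counted from the separated molecules, by 6.7 kcal/mol, both in electronic energy in the gas phase.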